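A: Start with `C/[CH:4]=[C:6](\[OH:8])[O:9][C:2](O)=[O:5]`. C4 carries a hydrogen and a methyl group and is double-bonded to C6. C6 bears the hydroxyl oxygen O8 and the bridging oxygen O9. O9 leads on to C2, which holds a hydroxyl group of its own and the carbonyl oxygen O5.

B: And the other side of the arrow?

A: `[H]/[O+:8]=[C-:6]\[CH:4](C)[O:5][C:2](O)=[O:9]`. The carbonate unit has changed its point of attachment. C4-O5 forms, C6-O9 breaks. As drawn, C6-C4 drops to a single bond, and C6-O8 rises to a double bond. Within the carbonate unit the two oxygens swap roles: O9 is drawn as the carbonyl oxygen in the product, while O5 becomes the bridge.

B: So C6 is left with only two neighbours, C4 and O8, and is drawn with a negative formal charge next to a positive O8. What does the saddle point look like?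

A: Five of the six labelled atoms form a ring there: C4, C6, O9, C2 and O5. O8 stands outside that ring, and with it the changing bond C6-O8.

B: Then the questions. How high is the barrier for moving the carbonate unit from C6 to C4? How much energy separates the two minima? And how does each answer depend on the level chosen?

A: The convention comes before any energy: the level is B3LYP-D3(BJ)/def2-SVP in the gas phase and the energies are given in electronic energy, unless something else is named; a barrier is counted from the minimum at the reactant end of the path.

B: All right. The barrier, then, on one set of optimised structures.

A: For this saddle point, keeping the structures of the saddle point and of the minima on both sides as B3LYP-D3(BJ)/def2-SVP gave them, the barrier in electronic energy above the minimum at the reactant end of the path in the gas phase is 68.6 kcal/mol at B3LYP-D3(BJ)/def2-SVP, 69.7 kcal/mol at B3LYP/def2-SVP and 64.8 kcal/mol at ωB97M-V/def2-TZVP.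

B: Take the levels one at a time. What belongs to the dispersion term?

A: Here, at B3LYP-D3(BJ)/def2-SVP, in electronic energy, the D3(BJ) dispersion term lowers the barrier, counted from the minimum at the reactant end of the path, by 1.1 kcal/mol.

B: And the level with the other basis set?

A: In the single-point evaluation, set against B3LYP-D3(BJ)/def2-SVP, ωB97M-V/def2-TZVP//B3LYP-D3(BJ)/def2-SVP lowers the barrier, counted from the minimum at the reactant end of the path, by 3.7 kcal/mol, both in electronic energy in the gas phase.

B: Now the two ends of the path. What does the geometry's own level give?

A: The calculation finds a reaction energy of 46.3 kcal/mol in electronic energy between the minima at the two ends of the path at B3LYP-D3(BJ)/def2-SVP in the gas phase.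

B: With the dispersion term left out?

A: The same structures yield a reaction energy of 46.8 kcal/mol in electronic energy between the minima at the two ends of the path at B3LYP/def2-SVP//B3LYP-D3(BJ)/def2-SVP in the gas phase.

B: And the remaining level?

A: It returns a reaction energy of 42.3 kcal/mol in electronic energy between the minima at the two ends of the path at ωB97M-V/def2-TZVP//B3LYP-D3(BJ)/def2-SVP in the gas phase.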